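The step to read is `O=c1o[cH:4][cH:6][cH:7][cH:1]1.C/[CH:8]=[CH:9]/C(F)(F)F>>C[C@@H:8]1[C@@H:4]2OC(=O)[C@@H:1]([CH:7]=[CH:6]2)[C@H:9]1C(F)(F)F`. In the pyrone ring, C4 carries the ring oxygen and C1 is bonded to the carbonyl carbon. In the alkene, C8 carries a methyl group and C9 a trifluoromethyl group. Two bonds form, C1-C9 and C4-C8. C9-C8, C1-C7 and C4-C6 drop to single bonds, and C7-C6 rises to a double bond.

The step drawn here, read from left to right, is a Diels-Alder reaction of a 2-pyrone with an alkene.

How high is the barrier on the way to C1-C9 and C4-C8? Which kind of energy does that height belong to, and from which zero is it counted?

Height needs a convention first. Barriers are counted from the separated molecules; unless something else is named they are given in electronic energy, in the gas phase, at ωB97M-V/def2-TZVP//B3LYP-D3(BJ)/def2-SVP. On that footing the saddle point of this step carries a 21.7 kcal/mol barrier at ωB97M-V/def2-TZVP//B3LYP-D3(BJ)/def2-SVP in the gas phase, in electronic energy, above the separated molecules.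

Does the kind of energy move this number? Start from the bare electronic energy and take the terms one at a time. Zero-point energy is the vibrational energy that a molecule keeps even in its lowest vibrational state. With that term the step has a 23.2 kcal/mol barrier at ωB97M-V/def2-TZVP//B3LYP-D3(BJ)/def2-SVP in the gas phase, in electronic energy with zero-point energy, above the separated molecules. Enthalpy brings a 22.4 kcal/mol barrier at ωB97M-V/def2-TZVP//B3LYP-D3(BJ)/def2-SVP in the gas phase, in enthalpy, above the separated molecules. Free energy with harmonic vibrations brings a 37.2 kcal/mol barrier at ωB97M-V/def2-TZVP//B3LYP-D3(BJ)/def2-SVP in the gas phase, in free energy (harmonic, 1 atm), above the separated molecules. The treatment of the low modes after Grimme gives a 37.6 kcal/mol barrier at ωB97M-V/def2-TZVP//B3LYP-D3(BJ)/def2-SVP in the gas phase, in free energy (low modes after Grimme, 1 atm), above the separated molecules. Next comes the standard state. The harmonic free energy now appears as a 35.3 kcal/mol barrier at ωB97M-V/def2-TZVP//B3LYP-D3(BJ)/def2-SVP in the gas phase, in free energy (harmonic, 1 M), above the separated molecules. The Grimme treatment appears as a 35.7 kcal/mol barrier at ωB97M-V/def2-TZVP//B3LYP-D3(BJ)/def2-SVP in the gas phase, in free energy (low modes after Grimme, 1 M), above the separated molecules.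

That leaves the zero of the count. Where does the count land when the two partners have already come together? The step then has a 27.9 kcal/mol barrier at ωB97M-V/def2-TZVP//B3LYP-D3(BJ)/def2-SVP in the gas phase, in electronic energy, above the complex of the two partners. The free-energy counterpart is a 32.9 kcal/mol barrier at ωB97M-V/def2-TZVP//B3LYP-D3(BJ)/def2-SVP in the gas phase, in free energy (harmonic, 1 M), above the complex of the two partners.

How far apart do the two zeros lie? Counted from the complex of the two partners the barrier in electronic energy at B3LYP-D3(BJ)/def2-SVP in the gas phase is 8.6 kcal/mol higher than counted from the separated molecules. One caution: in a basis of this size each partner borrows the other's basis functions once the two are close, which lowers the complex and the transition state by a few kcal/mol against the separated molecules (basis-set superposition).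

Where does the step lead?

The step has a reaction energy of -18.6 kcal/mol at B3LYP-D3(BJ)/def2-SVP in the gas phase, in electronic energy, between the minima at the two ends of the path.

The path has a reaction energy of -24.9 kcal/mol at ωB97M-V/def2-TZVP//B3LYP-D3(BJ)/def2-SVP in the gas phase, in electronic energy, between the minima at the two ends of the path.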